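I read the groups off the drawing: `[cH:9]1[cH:2][n:1][n:5][cH:7][n:8]1.CC[C:6](C)=[CH2:4]>>CC[C@@:6]1(C)[C@H:2]2[CH:9]=[N:8][C@H:7]([N:5]=[N:1]2)[CH2:4]1`. C6 carries a methyl and an ethyl group. C4 is a methylene end with nothing on it but hydrogen. The six-membered ring holds three nitrogens, N1, N5 and N8. C2 carries one hydrogen and sits between N1 and C9. C7 carries one hydrogen and sits between N5 and N8. Now I commit to the connections. C2-C6 forms. C7-C4 forms. Those are the two new bonds, and C2 and C7 become bridgeheads. Three bridges join them: N1 and N5, then C9 and N8, then C6 and C4. C6-C4 drops to a single bond. N1-N5 rises to a double bond, and so does C9-N8. C2-N1, N5-C7, C9-C2 and C7-N8 each drop to a single bond.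

As drawn, from left to right, this step is a Diels-Alder reaction of an azine with an alkene.

I note where the structures come from. The saddle point and the minima on both sides were optimised at B3LYP-D3(BJ)/def2-SVP, and every other level here is a single point on those geometries. Three questions are open. How high is the barrier? What does the reaction energy come to? How far does each further level shift the barrier?

The level is B3LYP-D3(BJ)/def2-SVP in the gas phase and the energies are given in electronic energy, unless something else is named; a barrier is counted from the separated molecules. I begin with the level of the geometries, where the calculation arrives at a 16.6 kcal/mol barrier in electronic energy above the separated molecules at B3LYP-D3(BJ)/def2-SVP in the gas phase. For the two sides of the step I write down a reaction energy in electronic energy between the separate, relaxed molecules of the two sides at B3LYP-D3(BJ)/def2-SVP in the gas phase that comes to -13.4 kcal/mol.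

I go on to the next level. That settles my next two entries. The saddle point now stands at a 16.1 kcal/mol barrier in electronic energy above the separated molecules at PBE0-D3(BJ)/def2-TZVP//B3LYP-D3(BJ)/def2-SVP in the gas phase. Beside it I put a reaction energy in electronic energy between the separate, relaxed molecules of the two sides at PBE0-D3(BJ)/def2-TZVP//B3LYP-D3(BJ)/def2-SVP in the gas phase that comes to -18.7 kcal/mol. What is the shift? In electronic energy in the gas phase, the change from B3LYP-D3(BJ)/def2-SVP to PBE0-D3(BJ)/def2-TZVP//B3LYP-D3(BJ)/def2-SVP moves the barrier, counted from the separated molecules, by 0.5 kcal/mol, which counts as about the same.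

One level remains. I ask the same three questions of it. For the saddle point I note an 18.9 kcal/mol barrier in electronic energy above the separated molecules at ωB97X-D/def2-SVP//B3LYP-D3(BJ)/def2-SVP in the gas phase. For the two sides I note a reaction energy in electronic energy between the separate, relaxed molecules of the two sides at ωB97X-D/def2-SVP//B3LYP-D3(BJ)/def2-SVP in the gas phase that comes to -19.4 kcal/mol. And the shift? In electronic energy in the gas phase, the change from B3LYP-D3(BJ)/def2-SVP to ωB97X-D/def2-SVP//B3LYP-D3(BJ)/def2-SVP raises the barrier, counted from the separated molecules, by 2.4 kcal/mol.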